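State which bonds change in the step `O(n1c(=O)c2ccc(Cl)cc2[nH]c1=O)[CH:6]CCO.C(#N)[CH:7]=[CH2:4]>>c1c2c(n(c(=O)[nH]c2cc(c1)Cl)O[C@@H:6](CCO)[CH2:4][CH:7]C#N)=O`, how long they are at the transition state, and how high the barrier is.

C6-C4 forms, and C4-C7 becomes a single bond; no bond is drawn as breaking. On the substrate side, C6 carries one hydrogen and a two-carbon chain that ends in a hydroxyl group. It also carries an oxygen that ties it to a ring nitrogen standing between two carbonyl carbons. In the acrylonitrile, C4 is the alkene carbon with two hydrogens, and C7 is the alkene carbon with one hydrogen and the cyano group. In the product, C6 carries four different groups and is drawn with a defined configuration, while the open valence stands on C7, next to the cyano group. What happens here is an addition of a carbon radical to an alkene bearing an acceptor group.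

Three questions remain open. How far apart are C6 and C4 at the transition state? How long is C4-C7 in that structure, set beside the reactant and the product? And how high does the barrier lie?

The alkene bond enters with C4-C7 of length 1.33 Å at the reactant end of the path. The saddle point has C6-C4 of length 2.33 Å at the saddle point and a C4-C7 distance of 1.36 Å at the transition state. The product structure has C6-C4 measuring 1.55 Å at the product end of the path and a C4-C7 distance of 1.49 Å at the product end of the path.

Now the energies: the zero is the complex of the two partners, with gas-phase free energy (298 K and 1 atm, low modes treated after Grimme). Both energies and geometries stem from OrbMol v2, which is a neural network potential. The step faces a barrier of 5.6 kcal/mol. Its balance is a reaction energy of -23.4 kcal/mol, between the path's two minima. The start is one located arrangement of the partners, in one conformer, which need not be the lowest. The potential aims to copy ωB97M-V/def2-TZVPD.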